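What sits on and beside the reacting atoms in `Cc1ccc(C[C@@]2([C:4](=O)[O-:2])C[C@H]2c2ccccc2)cc1.[CH3:1][Cl:6]>>Cc1ccc(C[C@@]2([C:4](=O)[O:2][CH3:1])C[C@H]2c2ccccc2)cc1.[Cl-:6]`? O2 is one of the two oxygens of the carboxylate on C4, and it bears the formal negative charge. C4 stands on a carbon of a three-membered ring; that ring carbon also carries a para-methylbenzyl group, and the neighbouring ring carbon carries a phenyl group. C1 carries three hydrogens and Cl6. Between the two drawn sides, O2-C1 forms and C1-Cl6 breaks. In the product the formal negative charge sits on the chloride, and O2 belongs to a methyl ester. What happens here is a displacement of halide from an alkyl halide by a carboxylate.

How high is the barrier of this step? Before that question means anything, two others need answers: which kind of energy is quoted, and from which zero is it counted? The convention comes first: the zero is the separated molecules, with gas-phase electronic energy, except where stated. OrbMol v2 (a neural network potential) provided geometries and energies. On that footing, the computation shows a barrier that comes to 4.9 kcal/mol above the isolated molecules, in electronic energy. The path started from a single starting conformer.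

Is bare electronic energy enough? The next kind to ask about is free energy. The treatment of low modes after Grimme gives each vibration an entropy between that of a harmonic oscillator and that of a free rotor, nearer the rotor the softer the vibration, and it leaves zero-point energy and enthalpy harmonic. With those terms in place, this step shows a barrier that comes to 16.2 kcal/mol above the separated molecules, in free energy (Grimme's treatment of low modes, 1 atm and 298 K). As for the size of the change, on the scale of free energy, the barrier from the separate molecules lies 11.3 kcal/mol above its value in electronic energy.

What remains is the zero. What becomes of each number when the count begins with the two partners bound to each other? Computed that way, this step has a barrier that comes to 16.3 kcal/mol above the complex of the two partners, in electronic energy. From the partners' complex the electronic barrier is 11.4 kcal/mol higher than from the isolated molecules. The matching free-energy count shows a barrier that comes to 17.4 kcal/mol above the two partners' complex, in free energy. The potential was trained to match ωB97M-V with def2-TZVPD.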